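B: How high is the barrier for this step? `c1c(c(OC[CH:1]=[CH2:7])[c:2]cc1Br)[C@H]1N(N=C(C1)c1ccc(C)cc1)C(=O)C>>Cc1ccc(C2C[C@@H](c3c4OC[CH:1][CH2:7][c:2]4cc(c3)Br)N(N=2)C(=O)C)cc1`

A: Start with the drawing. C2 is the radical carbon of the aryl ring, and it carries no hydrogen. Its neighbour on one side bears the oxygen, which is joined through a methylene group to C1, and C1 is double-bonded to the terminal carbon C7. Read left to right, the step is a six-membered ring closure by an aryl radical onto an allyl group.

B: Which bonds change?

A: C7-C2 forms. C7-C1 turns into a single bond, and the radical sits on C1 in the product.

B: What stands near the reacting atoms?

A: One ring carbon separates C2 from the carbon bearing bromine. On the far side of the oxygen-bearing carbon sits a five-membered ring with two adjacent nitrogens, which carries an acetyl group and a methylphenyl group.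

B: How far apart are C7 and C2 at the saddle, and has C7-C1 stretched there?

A: The computed structure shows C7-C2 of length 2.33 Å at the saddle, with C7-C1 at 1.34 Å in the transition structure.

B: And in the two neighbouring minima?

A: The double bond shows C7-C1 of length 1.32 Å in the path's first minimum. The product shows C7-C1 measuring 1.48 Å at the product end, beside a C7-C2 separation of 1.51 Å at the path's end.

B: Now the energies.

A: For these, the scale is gas-phase free energy (298 K and 1 atm, Grimme's treatment of low modes), from the minimum at the start of the path. The neural network potential OrbMol v2 provided both energies and geometries.

B: So how high is it?

A: The computation yields a 7.2 kcal/mol barrier. The barrier is that of one starting conformer.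

B: And where does the step land?

A: For the step as drawn, the computed result is a reaction energy of -37.4 kcal/mol between the minima at either end. The potential was built to copy ωB97M-V in def2-TZVPD.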